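State how high the barrier of the step `CC(=O)[C:1]#[N+:6][N-:8]C.CO/[CH:9]=[CH:4]/C>>CO[C@H:9]1[C:1](C(C)=O)=[N:6][N:8](C)[C@@H:4]1C` is, and what its value depends on.

In `C[N-:8][N+:6]#[C:1]C(C)=O`, C1 bears an acetyl group and is triple-bonded to the positively charged N6, while the negatively charged N8 bears a methyl group. In `C/[CH:4]=[CH:9]/OC`, C9 bears a methoxy group and C4 bears a methyl group. Two bonds form, C1-C9 and N8-C4, and C9-C4 drops to a single bond. The product `CO[C@H:9]1[C:1](C(C)=O)=[N:6][N:8](C)[C@@H:4]1C` is a five-membered ring that keeps a double bond between C1 and N6. The step drawn here, read from left to right, is a 1,3-dipolar cycloaddition of a nitrile imine to an alkene.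

The forecaster reasoned that two pi bonds are traded for two sigma bonds. It expected a strongly exothermic step. It also expected the new carbon-nitrogen double bond beside the acetyl carbonyl to add some stabilisation. For the barrier, the forecaster reasoned that the methoxy oxygen pushes density onto C4 and that the acetyl group makes C1 the electrophilic end of the dipole. The best-matched bonding would then join C1 to C4. The forecaster judged the drawn pairing of C1 with C9 and N8 with C4 to be mismatched. It thought that a reactive dipole and an activated alkene would ease the addition, and that the mismatch would raise the barrier.

A convention comes first: here the level is ωB97M-V/def2-TZVP//B3LYP-D3(BJ)/def2-SVP in the gas phase, energies are told in electronic energy and a barrier is measured from the separated molecules, save where something else is named. The calculation gives a barrier that comes to 11.9 kcal/mol in electronic energy above the separated molecules at ωB97M-V/def2-TZVP//B3LYP-D3(BJ)/def2-SVP in the gas phase. The blind forecast of 15.0 kcal/mol for the barrier in electronic energy above the separated molecules at ωB97M-V/def2-TZVP//B3LYP-D3(BJ)/def2-SVP in the gas phase came out 3.1 kcal/mol too high.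

The count can also begin at the complex that the two partners form. That zero yields a barrier that comes to 17.1 kcal/mol in electronic energy above the complex of the two partners at ωB97M-V/def2-TZVP//B3LYP-D3(BJ)/def2-SVP in the gas phase. Counted from the complex of the two partners the barrier in electronic energy at B3LYP-D3(BJ)/def2-SVP in the gas phase is 7.5 kcal/mol higher than counted from the separated molecules. One caution: in a basis of this size each partner borrows the other's basis functions once the two are close, which lowers the complex and the transition state by a few kcal/mol against the separated molecules (basis-set superposition).

The next thing to vary is the level of theory. Keeping the structures of the saddle point and of the minima on both sides as B3LYP-D3(BJ)/def2-SVP gave them, the barrier in electronic energy above the separated molecules in the gas phase is 6.0 kcal/mol at B3LYP-D3(BJ)/def2-SVP, 14.1 kcal/mol at M06-2X/def2-TZVP, 6.2 kcal/mol at PBE0-D3(BJ)/def2-SVP, 11.0 kcal/mol at ωB97X-D/6-311+G(d,p) and 11.9 kcal/mol at ωB97M-V/def2-TZVP. Each value can then be set against the one from the level that supplied the geometries. From B3LYP-D3(BJ)/def2-SVP to M06-2X/def2-TZVP//B3LYP-D3(BJ)/def2-SVP the barrier, counted from the separated molecules, rises by 8.1 kcal/mol; both barriers are in electronic energy in the gas phase. In the next comparison, from B3LYP-D3(BJ)/def2-SVP to ωB97X-D/6-311+G(d,p)//B3LYP-D3(BJ)/def2-SVP the barrier, counted from the separated molecules, rises by 5.0 kcal/mol; both barriers are in electronic energy in the gas phase. For the remaining functional, from B3LYP-D3(BJ)/def2-SVP to PBE0-D3(BJ)/def2-SVP//B3LYP-D3(BJ)/def2-SVP the barrier, counted from the separated molecules, moves by 0.2 kcal/mol: the two values count as about the same; both barriers are in electronic energy in the gas phase.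

The medium comes last. At B3LYP-D3(BJ)/def2-SVP, in electronic energy, a conductor-like polarizable continuum model of acetonitrile in place of the gas phase raises the barrier, counted from the separated molecules, by 1.7 kcal/mol. At B3LYP-D3(BJ)/def2-SVP, in electronic energy, the SMD (solvation model based on density) continuum model of acetonitrile in place of the gas phase raises the barrier, counted from the separated molecules, by 1.6 kcal/mol. A solvent of another kind gives a further case: at B3LYP-D3(BJ)/def2-SVP, in electronic energy, the SMD (solvation model based on density) continuum model of toluene in place of the gas phase raises the barrier, counted from the separated molecules, by 1.1 kcal/mol.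

The step leads on to the ring. The path shows a reaction energy of -59.0 kcal/mol in electronic energy between the minima at the two ends of the path at ωB97M-V/def2-TZVP//B3LYP-D3(BJ)/def2-SVP in the gas phase. The same ends also have a reaction energy of -52.6 kcal/mol in electronic energy between the minima at the two ends of the path at B3LYP-D3(BJ)/def2-SVP in the gas phase. The two sides show a reaction energy of -68.7 kcal/mol in electronic energy between the separate, relaxed molecules of the two sides at ωB97M-V/def2-TZVP//B3LYP-D3(BJ)/def2-SVP in the gas phase. The blind forecast of -46.0 kcal/mol for the reaction energy in electronic energy between the separate, relaxed molecules of the two sides at ωB97M-V/def2-TZVP//B3LYP-D3(BJ)/def2-SVP in the gas phase came out 22.7 kcal/mol too high.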